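`Cl[C:9]([CH:7]=[CH2:4])=[CH2:1].COC(=O)[C:3](Br)=[CH2:5]`

Six carbon atoms make up the ring in which everything happens: C1, C9, C7 and C4 of the diene `[CH2:4]=[CH:7][C:9](=[CH2:1])Cl`, and C5 and C3 of its partner `[CH2:5]=[C:3](Br)C(=O)OC`. C9 carries the chlorine; C3 carries both the bromine and the ester group.

What must change to reach `COC(=O)[C@@:3]1(Br)[CH2:5][CH2:4][CH:7]=[C:9](Cl)[CH2:1]1`? The bonds C4-C5 and C1-C3 form. C7-C9 rises to a double bond. C4-C7 drops to a single bond, C9-C1 drops to a single bond, and C5-C3 drops to a single bond. The saddle point located for this step has the diene s-cis and the exo shape.

How high is the barrier, and does that question have one answer? A convention has to come before any number: unless something else is named, an energy here is an electronic energy at ωB97M-V/def2-TZVP on geometries from B3LYP-D3(BJ)/def2-SVP in the gas phase, and a barrier is counted from the separated molecules.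

Under that convention, the climb to the saddle point comes out as an 18.1 kcal/mol barrier in electronic energy above the separated molecules at ωB97M-V/def2-TZVP//B3LYP-D3(BJ)/def2-SVP in the gas phase.

From where else can the count begin? The two molecules form a complex on their way to the saddle point, and that complex is a starting point of its own. Counted from there, the calculation finds a 21.7 kcal/mol barrier in electronic energy above the complex of the two partners at ωB97M-V/def2-TZVP//B3LYP-D3(BJ)/def2-SVP in the gas phase.

How far apart do the two zeros lie at the level of the geometry itself? There, counted from the complex of the two partners the barrier in electronic energy at B3LYP-D3(BJ)/def2-SVP in the gas phase is 5.5 kcal/mol higher than counted from the separated molecules. One caution: in a basis of this size each partner borrows the other's basis functions once the two are close, which lowers the complex and the transition state by a few kcal/mol against the separated molecules (basis-set superposition).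

What do other levels make of the same geometries? Keeping the structures of the saddle point and of the minima on both sides as B3LYP-D3(BJ)/def2-SVP gave them, the barrier in electronic energy above the separated molecules in the gas phase is 11.3 kcal/mol at B3LYP-D3(BJ)/def2-SVP, 14.8 kcal/mol at B3LYP-D3(BJ)/def2-TZVP, 9.6 kcal/mol at PBE0-D3(BJ)/def2-SVP and 18.1 kcal/mol at ωB97M-V/def2-TZVP.

How does each of the other two stand against the geometry's own level? With the basis set exchanged, in electronic energy in the gas phase, the change from B3LYP-D3(BJ)/def2-SVP to B3LYP-D3(BJ)/def2-TZVP//B3LYP-D3(BJ)/def2-SVP raises the barrier, counted from the separated molecules, by 3.5 kcal/mol. With the functional exchanged, in electronic energy in the gas phase, the change from B3LYP-D3(BJ)/def2-SVP to PBE0-D3(BJ)/def2-SVP//B3LYP-D3(BJ)/def2-SVP lowers the barrier, counted from the separated molecules, by 1.7 kcal/mol.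

What does a surrounding medium do to the barrier? For acetonitrile, going from the gas phase to a conductor-like polarizable continuum model of acetonitrile at B3LYP-D3(BJ)/def2-SVP, in electronic energy, moves the barrier, counted from the separated molecules, by 0.1 kcal/mol, which counts as about the same. In the other model of the same solvent, going from the gas phase to the SMD (solvation model based on density) continuum model of acetonitrile at B3LYP-D3(BJ)/def2-SVP, in electronic energy, moves the barrier, counted from the separated molecules, by 0.8 kcal/mol, which counts as about the same.

And toluene? Here, going from the gas phase to a conductor-like polarizable continuum model of toluene at B3LYP-D3(BJ)/def2-SVP, in electronic energy, moves the barrier, counted from the separated molecules, by 0.0 kcal/mol, which counts as about the same. Lastly, going from the gas phase to the SMD (solvation model based on density) continuum model of toluene at B3LYP-D3(BJ)/def2-SVP, in electronic energy, moves the barrier, counted from the separated molecules, by 0.3 kcal/mol, which counts as about the same.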